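How high is the barrier of the step `F/[CH:7]=[CH:8]/[CH:2]=[CH:6]\[CH2:4]F>>F[CH2:7]/[CH:8]=[CH:2]\[CH:6]=[CH:4]\F`, how long are the two bonds to H4 at its transition state, and how far has that transition state come between the two ends?

The forecaster could see the structures, the bonds that change, the level and the medium; it could see no number from the calculation. The step drawn here, read from left to right, is a [1,5]-sigmatropic hydrogen shift. The molecules on the two sides of this step are the same, though atoms have changed places: the step is degenerate. The drawing gives the chain as C4, C6, C2, C8, C7, with one fluorine on C4 and one on C7. H4-C7 forms and H4-C4 breaks. C4-C6 and C2-C8 rise to double bonds, while C6-C2 and C8-C7 drop to single bonds.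

The forecaster reasoned that a shift with the same molecule at both ends must pass through a symmetric transition state. It reasoned that H4 should sit midway between C4 and C7, and that the two partial bonds to H4 must be equal. The forecaster concluded that the geometry would be central. Each partial bond was expected to lie well beyond a normal bond between carbon and hydrogen, and each was expected to stay well short of a nonbonded contact.

The forecaster judged this kind of shift to be intrinsically demanding because the chain would have to fold and H4 would have to be shared between two carbons with little charge separation to help. It thought the fluorines on C4 and C7 would bring no lowering and perhaps a small raising. It reasoned, probably mistakenly, that fluorine on the carbon losing H4 should slightly strengthen the bond being broken; in fact a single fluorine usually weakens a C-H bond on the same carbon a little. It also expected the free-energy barrier to include the conformational cost of leaving an extended lowest minimum, and it expected an entropy penalty for a tight cyclic transition state.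

The answer starts with the energies. The level is ωB97M-V/def2-TZVP//B3LYP-D3(BJ)/def2-SVP in the gas phase, the energies are given in free energy (harmonic, 1 atm) and a barrier is counted from the reactant at its lowest located minimum, unless something else is named. The balance of the step comes to a 0.0 kcal/mol reaction energy between the reactant and the product, each at its lowest located minimum, in free energy (harmonic, 1 atm) at ωB97M-V/def2-TZVP//B3LYP-D3(BJ)/def2-SVP in the gas phase. The climb itself is a 34.0 kcal/mol barrier above the reactant at its lowest located minimum, in free energy (harmonic, 1 atm) at ωB97M-V/def2-TZVP//B3LYP-D3(BJ)/def2-SVP in the gas phase. The blind forecast of 38.5 kcal/mol for the barrier in free energy (harmonic, 1 atm) above the reactant at its lowest located minimum at ωB97M-V/def2-TZVP//B3LYP-D3(BJ)/def2-SVP in the gas phase proved 4.5 kcal/mol too high.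

Next come the two bonds to the migrating hydrogen. The path opens with an H4-C4 distance of 1.11 Å at the reactant end of the path. The saddle point then has an H4-C4 distance of 1.43 Å at the transition state. The forecast of 1.47 Å for H4-C4 proved 0.04 Å too long, which counts as a hit. The bond being made is read from the other end, where the optimised structure has an H4-C7 distance of 1.11 Å at the product end of the path. Its counterpart on the saddle point is an H4-C7 distance of 1.43 Å at the transition state. The forecast of 1.47 Å for H4-C7 proved 0.04 Å too long, which counts as a hit.

The last question is how far the bonds have come. The charges are IAO charges and the bond orders are of Wiberg's kind, in the IAO basis, at B3LYP-D3(BJ)/def2-SVP. The migrating hydrogen is bound at the saddle point with an H4-C7 bond order of 0.45 at the transition state and an H4-C4 bond order of 0.45. Along the chain come a C4-C6 bond order of 1.33 and a C2-C8 bond order of 1.46. Beside them stand a C6-C2 bond order of 1.46 and a C8-C7 bond order of 1.34. H4-C7 has made 48% of its change in bond order, and H4-C4 has made 52% of its change in bond order. H4-C4 and H4-C7 are about equally far along at the transition state. On average the two forming and breaking bonds stand at 50% of their change in bond order at the transition state. Along the path the bonds change in one stage. The blind forecast that the transition state would be central holds: the transition state is central.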